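I start with the drawing: `CC(C)C[n:3]1[n:2][c:7](-c2ccccc2)[o:6][c:8]1=O>>CC(C)C[N-:3][N+:2]#[C:7]c1ccccc1.O=[C:8]=[O:6]`. The ring in `CC(C)C[n:3]1[n:2][c:7](-c2ccccc2)[o:6][c:8]1=O` has five atoms: N3, N2, C7, O6 and C8. N3 bears the isobutyl group. C7 bears the phenyl ring. C8 bears a carbonyl oxygen outside the ring. N2 and O6 carry no substituent. N2 sits between N3 and C7, and O6 sits between C7 and C8.

Two bonds must break: C7-O6 and N3-C8. That frees C8 with O6 and its carbonyl oxygen, and this fragment is `O=C=O`. What remains is the open chain `CC(C)C[N-:3][N+:2]#[C:7]c1ccccc1`. In it, N3 bears a formal minus charge, N2 a formal plus charge, and a triple bond joins N2 and C7.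

As drawn, from left to right, this step is a loss of carbon dioxide from a 1,3,4-oxadiazol-2(3H)-one to a nitrile imine.

Now I need the saddle point between these two ends. It and the minima on both sides were optimised at B3LYP-D3(BJ)/def2-SVP. Every other level here is a single point on those geometries. How high does the saddle point stand above the ring? What is the reaction energy? How far do these numbers differ from level to level?

Unless something else is named, an energy here is an electronic energy at B3LYP-D3(BJ)/def2-SVP in the gas phase, and a barrier is counted from the minimum at the reactant end of the path. The climb to the saddle point comes out as a 54.0 kcal/mol barrier in electronic energy above the minimum at the reactant end of the path at B3LYP-D3(BJ)/def2-SVP in the gas phase. For the whole step I get a 42.6 kcal/mol reaction energy in electronic energy between the minima at the two ends of the path at B3LYP-D3(BJ)/def2-SVP in the gas phase.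

I change the basis set next and leave the functional in place. The step now has a 54.6 kcal/mol barrier in electronic energy above the minimum at the reactant end of the path at B3LYP-D3(BJ)/6-31G(d)//B3LYP-D3(BJ)/def2-SVP in the gas phase. Its two ends are separated by a 43.4 kcal/mol reaction energy in electronic energy between the minima at the two ends of the path at B3LYP-D3(BJ)/6-31G(d)//B3LYP-D3(BJ)/def2-SVP in the gas phase. Set against B3LYP-D3(BJ)/def2-SVP, B3LYP-D3(BJ)/6-31G(d)//B3LYP-D3(BJ)/def2-SVP moves the barrier, counted from the minimum at the reactant end of the path, by 0.6 kcal/mol, which counts as about the same, both in electronic energy in the gas phase.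

I keep that basis set and turn to the next level. The saddle point stands at a 55.1 kcal/mol barrier in electronic energy above the minimum at the reactant end of the path at B3LYP/6-31G(d)//B3LYP-D3(BJ)/def2-SVP in the gas phase. The products come with a 43.2 kcal/mol reaction energy in electronic energy between the minima at the two ends of the path at B3LYP/6-31G(d)//B3LYP-D3(BJ)/def2-SVP in the gas phase. Set against B3LYP-D3(BJ)/def2-SVP, B3LYP/6-31G(d)//B3LYP-D3(BJ)/def2-SVP raises the barrier, counted from the minimum at the reactant end of the path, by 1.1 kcal/mol, both in electronic energy in the gas phase.

Last comes another functional on that basis set. The calculation has a 61.6 kcal/mol barrier in electronic energy above the minimum at the reactant end of the path at M06-2X/6-31G(d)//B3LYP-D3(BJ)/def2-SVP in the gas phase. For the whole step there is a 51.8 kcal/mol reaction energy in electronic energy between the minima at the two ends of the path at M06-2X/6-31G(d)//B3LYP-D3(BJ)/def2-SVP in the gas phase. Set against B3LYP-D3(BJ)/def2-SVP, M06-2X/6-31G(d)//B3LYP-D3(BJ)/def2-SVP raises the barrier, counted from the minimum at the reactant end of the path, by 7.6 kcal/mol, both in electronic energy in the gas phase. Outside that comparison, ωB97M-V/def2-TZVP, which benchmarks usually find more accurate, gives this step a barrier of 60.1 kcal/mol and a reaction energy of +49.1 kcal/mol on the same geometries.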